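The forecaster had the two drawn molecules, the ring they close to, the bonds that change, and the method that was to be used. It had no energy, no optimised geometry, no orbital. From the drawings alone anyone can read this much: partner A is `[CH2-:9]/[N+:5](C)=[CH:7]\C#N`, which bears N5, C7 and C9, and partner B is `C/[CH:4]=[CH:8]/C=O`, which bears C4 and C8. In partner A the nitrogen N5 carries a methyl group and a formal positive charge, C9 is a methylene end with a formal negative charge, and C7 bears the cyano group. In partner B the aldehyde group stands on C8 and a methyl group on C4. The new bonds C7-C8 and C9-C4 form, and the product is a five-membered ring holding one nitrogen.

The forecaster reasoned that C9 should be the more nucleophilic end of its molecule. It thought that the cyano group would spread charge away from C7 and would leave that end reluctant to bond. On the other molecule, C4 was expected to be the electrophilic carbon through its conjugation with the aldehyde group, and the methyl group there was expected to damp this without reversing it. The forecaster concluded that C9-C4 should be the tighter contact at the saddle point and that C7-C8 should still be the wider one. For the energy, the forecaster argued that additions of this kind should cost little, that the cyano group would add something to the cost, and that the starting complex would be only weakly bound. With both new bonds expected to stay long, the forecaster judged that the saddle point would come early.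

Now to the optimised exo saddle point, in which the aldehyde group is s-trans to the reacting C8-C4 double bond, beginning with its geometry. On the methylene side, the structure has C9-C4 at 2.24 Å at the transition state. The forecast of 2.20 Å for C9-C4 is 0.04 Å shorter than the calculated value and counts as a hit. On the side of the cyano group it shows C7-C8 at 2.66 Å. For this contact, the forecast of 2.50 Å for C7-C8 is 0.16 Å shorter than the calculated value. At the far end of the path the ring has C7-C8 at 1.56 Å at the product end of the path and C9-C4 at 1.53 Å.

Lengths say only part of how much bonding is there. For the rest, by bond order is meant the Wiberg bond order in the IAO basis, by charge the IAO charge, at B3LYP-D3(BJ)/def2-SVP. In these terms C9-C4 has covered 34% of the way to its product bond order at the transition state, and C7-C8 has covered 18% of the way to its product bond order. The double bond of partner B is found with a C8-C4 bond order of 1.52. Between the molecules, partner A has given up 0.15 e of charge at the transition state. On the orbital side, the gap from the HOMO of partner A to the LUMO of partner B at B3LYP-D3(BJ)/def2-SVP, 3.6 eV, is smaller than the gap from the HOMO of partner B to the LUMO of partner A at B3LYP-D3(BJ)/def2-SVP, 5.5 eV. Counted over both new bonds, on average the two forming bonds stand at 26% of their change in bond order at the transition state. As to where on the path this point lies, the blind forecast that the transition state would be early holds: the saddle point is early.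

What does it cost to get there? A word on conventions: what follows is electronic energy at ωB97M-V/def2-TZVP on geometries from B3LYP-D3(BJ)/def2-SVP in the gas phase wherever nothing else is named, with each barrier counted from the complex of the two partners. Bending the molecules takes 8.2 kcal/mol of electronic energy to distort partner A into its transition-state shape at B3LYP-D3(BJ)/def2-SVP in the gas phase and 7.8 kcal/mol of electronic energy to distort partner B into its transition-state shape at B3LYP-D3(BJ)/def2-SVP in the gas phase. Against this stands an electronic interaction energy of -16.4 kcal/mol between the two distorted partners at the transition state at B3LYP-D3(BJ)/def2-SVP in the gas phase. The ring closure itself comes with a reaction energy in electronic energy between the minima at the two ends of the path at ωB97M-V/def2-TZVP//B3LYP-D3(BJ)/def2-SVP in the gas phase that comes to -48.5 kcal/mol. The method makes some difference to the climb: one functional gives a barrier in electronic energy above the complex of the two partners at PBE0-D3(BJ)/def2-TZVP//B3LYP-D3(BJ)/def2-SVP in the gas phase that comes to 10.0 kcal/mol. The reference method yields a barrier in electronic energy above the complex of the two partners at ωB97M-V/def2-TZVP//B3LYP-D3(BJ)/def2-SVP in the gas phase that comes to 12.4 kcal/mol. The blind forecast of 12.0 kcal/mol for the barrier in electronic energy above the complex of the two partners at ωB97M-V/def2-TZVP//B3LYP-D3(BJ)/def2-SVP in the gas phase lies 0.4 kcal/mol under the calculated value and counts as a hit.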